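The question is how high the barrier of this step stands, and how that height changes with the starting point of the count and with the level.

In `CCOC(=O)C[S:3]C` the sulfur S3 carries a methyl group and a methylene group that leads on to an ethyl ester. In `C/C=C/[CH2:5][Br:2]` the carbon C5 carries the bromine Br2 and stands next to a carbon-carbon double bond, and the far end of that double bond bears a methyl group. The reaction as drawn is `CCOC(=O)C[S:3]C.C/C=C/[CH2:5][Br:2]>>C/C=C/[CH2:5][S@+:3](C)CC(=O)OCC.[Br-:2]`. As drawn, from left to right, this step is a bimolecular alkylation of a sulfide by an alkyl halide to a sulfonium salt. The new bond S3-C5 forms and C5-Br2 breaks, and a sulfonium cation and a bromide anion remain.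

From the structures one would expect the double bond next to C5 to spread the positive charge that builds up there. The forecaster reasoned that the far methyl group would add further electron release. The ester group was expected to dampen the nucleophilicity of the sulfur. The forecaster judged sulfur a good match for the carbon-bromine electrophile. The forecaster concluded that the barrier should lie below that of a simple primary alkyl bromide.

For the step as a whole, the forecaster argued that the new sulfur-carbon bond would be weaker than the carbon-bromine bond it replaces. The forecaster reasoned that the energy gain would come mainly from solvation of the bromide and the cation. The forecaster expected a step that runs downhill.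

Now to the height of the saddle point. What follows is electronic energy at ωB97M-V/def2-TZVP on geometries from B3LYP-D3(BJ)/ma-def2-SVP (with p functions on hydrogen) in a conductor-like polarizable continuum model of acetonitrile wherever nothing else is named, with each barrier counted from the separated molecules; the geometries were optimised in that medium too. The calculation finds a barrier of 13.8 kcal/mol in electronic energy above the separated molecules at ωB97M-V/def2-TZVP//B3LYP-D3(BJ)/ma-def2-SVP (with p functions on hydrogen) in a conductor-like polarizable continuum model of acetonitrile. As for the height of the climb, the blind forecast of 18.0 kcal/mol for the barrier in electronic energy above the separated molecules at ωB97M-V/def2-TZVP//B3LYP-D3(BJ)/ma-def2-SVP (with p functions on hydrogen) in a conductor-like polarizable continuum model of acetonitrile was 4.2 kcal/mol too high.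

A second starting point is the complex that the two partners form. That zero brings a barrier of 16.8 kcal/mol in electronic energy above the complex of the two partners at ωB97M-V/def2-TZVP//B3LYP-D3(BJ)/ma-def2-SVP (with p functions on hydrogen) in a conductor-like polarizable continuum model of acetonitrile. Counted from the complex of the two partners the barrier in electronic energy at B3LYP-D3(BJ)/ma-def2-SVP (with p functions on hydrogen) in a conductor-like polarizable continuum model of acetonitrile is 4.1 kcal/mol higher than counted from the separated molecules. Keep basis-set superposition in mind: with a double-zeta basis, partners that sit close use each other's basis functions, so the complex and the saddle point both come out a few kcal/mol too low relative to the separated molecules.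

The other thing to vary here is the method applied to the structures. Keeping the structures of the saddle point and of the minima on both sides as B3LYP-D3(BJ)/ma-def2-SVP (with p functions on hydrogen) gave them, the barrier in electronic energy above the separated molecules in a conductor-like polarizable continuum model of acetonitrile is 4.6 kcal/mol at B3LYP-D3(BJ)/ma-def2-SVP (with p functions on hydrogen), 5.9 kcal/mol at B3LYP-D3(BJ)/def2-TZVP, 14.3 kcal/mol at M06-2X/def2-TZVP, 10.3 kcal/mol at PBE0-D3(BJ)/def2-TZVP and 13.8 kcal/mol at ωB97M-V/def2-TZVP.

What remains is where the step leads. The step has a -3.2 kcal/mol reaction energy in electronic energy between the separate, relaxed molecules of the two sides at ωB97M-V/def2-TZVP//B3LYP-D3(BJ)/ma-def2-SVP (with p functions on hydrogen) in a conductor-like polarizable continuum model of acetonitrile. The blind forecast of -6.0 kcal/mol for the reaction energy in electronic energy between the separate, relaxed molecules of the two sides at ωB97M-V/def2-TZVP//B3LYP-D3(BJ)/ma-def2-SVP (with p functions on hydrogen) in a conductor-like polarizable continuum model of acetonitrile was 2.8 kcal/mol too low. The path has a -7.2 kcal/mol reaction energy in electronic energy between the minima at the two ends of the path at ωB97M-V/def2-TZVP//B3LYP-D3(BJ)/ma-def2-SVP (with p functions on hydrogen) in a conductor-like polarizable continuum model of acetonitrile. The same path has a -7.7 kcal/mol reaction energy in electronic energy between the minima at the two ends of the path at B3LYP-D3(BJ)/ma-def2-SVP (with p functions on hydrogen) in a conductor-like polarizable continuum model of acetonitrile.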